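`CC/[N:3]=[C:7](\C)[O:2][C:5](=O)COC(C)=O`

Take nothing on trust; start with what the drawing shows. N3 carries an ethyl group and stands double-bonded to C7. C7 carries a methyl group and O2. O2 is joined to C5, a carbonyl carbon, and next to C5 sits a methylene group whose oxygen bears an acetyl group. The step as drawn is `CC/[N:3]=[C:7](\C)[O:2][C:5](=O)COC(C)=O>>CC[N:3]([C:7](C)=[O:2])[C:5](=O)COC(C)=O`.

The step drawn here, read from left to right, is a Mumm rearrangement.

The two sides of the drawing can be compared atom by atom. N3-C5 forms and O2-C5 breaks. C7-O2 rises to a double bond and C7-N3 drops to a single bond. In the drawn product, N3 carries the ethyl group, C7 and C5. A drawing says what changes, and it leaves the sequence open.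

From the structures alone, what would one expect? The forecaster pictured N3, C7, O2 and C5 closing a ring in the transition region. It reasoned that this closure would be costly for an uncatalysed step, and that this cost would fix its estimate of the barrier. The forecaster reasoned that N3 would have to build a tetrahedral arrangement at C5 before O2 could depart. It expected N3-C5 to form first and O2-C5 to lengthen decisively only after the saddle. The forecaster concluded that the path would run in two stages through a single transition state. The forecaster judged that the transition state should be central, with C5 roughly midway between its two partners.

Now the calculation, on its own terms. Energies are given in electronic energy at B3LYP-D3(BJ)/def2-SVP in the gas phase and a barrier is counted from the minimum at the reactant end of the path, unless something else is named. The bond orders are of Wiberg's kind, in the IAO basis.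

How far is N3 from C5 at a point on the way up, and how strong is O2-C5 there? At 26% of the stretch of the path in which the bonds change, the electronic energy at B3LYP-D3(BJ)/def2-SVP in the gas phase is 9.4 kcal/mol above the minimum at the reactant end of the path, with N3-C5 at 2.18 Å (bond order 0.13), O2-C5 at 1.45 Å (0.83).

Do N3-C5 and O2-C5 change one after the other, or at one and the same time? The blind forecast that N3-C5 would change before O2-C5 along the path does not hold: along the path O2-C5 and N3-C5 change together.

Where does the transition state lie? 40% of the stretch of the path in which the bonds change lies before the transition state. The blind forecast that the transition state would be central holds: at the transition state the two forming and breaking bonds stand, on average, at 43% of their change in bond order; under 40% counts as early and over 60% as late, so it is central; the per cent of the stretch measures something else, the place on the way.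

How high is the pass between the two ends? The calculation gives a barrier that comes to 16.0 kcal/mol in electronic energy above the minimum at the reactant end of the path at ωB97M-V/def2-TZVP//B3LYP-D3(BJ)/def2-SVP in the gas phase. Beside it stands a barrier that comes to 15.4 kcal/mol in electronic energy above the minimum at the reactant end of the path at B3LYP-D3(BJ)/def2-SVP in the gas phase. The blind forecast of 28.0 kcal/mol for the barrier in electronic energy above the minimum at the reactant end of the path at B3LYP-D3(BJ)/def2-SVP in the gas phase proved 12.6 kcal/mol too high.

And the shape of the path? The blind forecast that the path would run in two stages does not hold: the path has a single stage.

What is left of O2-C5 at a point further along, and how close has N3 come to C5? At 75% of the stretch of the path in which the bonds change, the electronic energy at B3LYP-D3(BJ)/def2-SVP in the gas phase is 8.4 kcal/mol below the minimum at the reactant end of the path, with N3-C5 at 1.45 Å (bond order 0.92), O2-C5 at 2.44 Å (0.04).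

At 75% of that stretch the path is not yet at its end: the energy there lies 10.0 kcal/mol above the minimum at the product end of the path. The whole step carries a reaction energy that comes to -18.4 kcal/mol in electronic energy between the minima at the two ends of the path at B3LYP-D3(BJ)/def2-SVP in the gas phase.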